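The forecaster in this case had the drawn structures, the bonds that change, the level of theory, the medium and the question before it, and it had no number from the calculation: no energy, no distance, no bond order and no orbital energy. The step it faced is `[CH:6]#[N+:2][NH-:9].O=[N+]([O-])c1cccc([C:3]#[CH:8])c1>>O=[N+]([O-])c1cccc(-[c:3]2[nH:9][n:2][cH:6][cH:8]2)c1`. As drawn, from left to right, this step is a 1,3-dipolar cycloaddition of a nitrile imine to an alkyne. Partner A is `[CH:6]#[N+:2][NH-:9]`, which bears N2, C6 and N9, and partner B is `[CH:8]#[C:3]c1cccc([N+](=O)[O-])c1`, which bears C3 and C8.

Several things can be read off these drawings by anyone. In partner A, N2 stands between C6 and N9, and N9 carries a hydrogen. In partner B, C3 and C8 are joined by a triple bond. C3 carries the aryl ring, C8 is the terminal carbon with its hydrogen, and the nitro group stands meta to the alkyne on that ring. Two bonds form, C6-C8 and N9-C3, and the product ring has five atoms: C3, N9, N2, C6 and C8. The discussion below concerns this orientation alone, with C6 joined to C8 and N9 joined to C3.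

From these structures the forecaster reasoned toward a barrier. It reasoned that a nitrile imine was a very reactive dipole with a small frontier gap to an alkyne. It concluded that the barrier should be low. The forecaster judged that the nitro group would help only somewhat from its meta position. It also judged the orientation drawn to be the less favoured of the two, with N9 going to the carbon that carries the aryl ring. The barrier was therefore expected to lie a little above the lowest one might see for such a pairing.

The same reasoning extended to the two forming bonds. The forecaster reasoned that C6 was the larger and softer end of the dipole and the stronger donor. It expected C6 to meet the accessible terminal carbon C8. It expected C6-C8 to be the shorter contact at the saddle point and N9-C3 the longer one. The forecaster inferred an early transition state from the low barrier and the strongly exothermic closure of the ring.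

The calculation can be taken up at the separate partners and their frontier orbitals. Partner A has the HOMO of partner A at -6.5 eV at B3LYP-D3(BJ)/def2-SVP and the LUMO of partner A at -0.7 eV at B3LYP-D3(BJ)/def2-SVP. Partner B has the HOMO of partner B at -7.2 eV at B3LYP-D3(BJ)/def2-SVP and the LUMO of partner B at -2.7 eV at B3LYP-D3(BJ)/def2-SVP. The gap from the HOMO of partner A to the LUMO of partner B at B3LYP-D3(BJ)/def2-SVP, 3.9 eV, is smaller than the gap from the HOMO of partner B to the LUMO of partner A at B3LYP-D3(BJ)/def2-SVP, 6.5 eV.

The next question is the height of the path, and here a convention is needed: energies are given in electronic energy at ωB97M-V/def2-TZVP//B3LYP-D3(BJ)/def2-SVP in the gas phase and a barrier is counted from the separated molecules, unless something else is named. The path runs in one stage. Five methods can be compared on the same structures: on the geometries optimised at B3LYP-D3(BJ)/def2-SVP, the saddle point's and those of the minima on both sides, the barrier in electronic energy above the separated molecules in the gas phase comes to 4.4 kcal/mol at B3LYP-D3(BJ)/def2-SVP, 8.3 kcal/mol at B3LYP/6-31G(d), 3.3 kcal/mol at B3LYP-D3(BJ)/6-31G(d), 7.1 kcal/mol at M06-2X/6-311+G(d,p) and 7.8 kcal/mol at ωB97M-V/def2-TZVP. The blind forecast of 11.0 kcal/mol for the barrier in electronic energy above the separated molecules at ωB97M-V/def2-TZVP//B3LYP-D3(BJ)/def2-SVP in the gas phase came out 3.2 kcal/mol too high.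

Across the whole step the calculation finds a reaction energy that comes to -111.6 kcal/mol in electronic energy between the separate, relaxed molecules of the two sides at ωB97M-V/def2-TZVP//B3LYP-D3(BJ)/def2-SVP in the gas phase. For acetonitrile, going from the gas phase to a conductor-like polarizable continuum model of acetonitrile at B3LYP-D3(BJ)/def2-SVP, in electronic energy, raises the barrier, counted from the separated molecules, by 2.5 kcal/mol. With the second model of that solvent, going from the gas phase to the SMD (solvation model based on density) continuum model of acetonitrile at B3LYP-D3(BJ)/def2-SVP, in electronic energy, raises the barrier, counted from the separated molecules, by 1.5 kcal/mol. For toluene, going from the gas phase to a conductor-like polarizable continuum model of toluene at B3LYP-D3(BJ)/def2-SVP, in electronic energy, raises the barrier, counted from the separated molecules, by 1.4 kcal/mol. With the second model of toluene, going from the gas phase to the SMD (solvation model based on density) continuum model of toluene at B3LYP-D3(BJ)/def2-SVP, in electronic energy, moves the barrier, counted from the separated molecules, by 0.4 kcal/mol: the two values count as about the same.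

The geometry of the saddle point speaks to the two contacts directly. The optimised structure has a C6-C8 distance of 2.29 Å at the transition state. The forecast of 2.20 Å for C6-C8 came out 0.09 Å too short, which counts as a hit. The same structure has an N9-C3 distance of 2.50 Å. The forecast of 2.55 Å for N9-C3 came out 0.05 Å too long, which counts as a hit. In the ring, the path ends on a C6-C8 distance of 1.41 Å at the product end of the path and an N9-C3 distance of 1.37 Å.

What remains is the electronic description of the saddle point, where charges are IAO charges and bond orders are Wiberg bond orders in the IAO basis, at B3LYP-D3(BJ)/def2-SVP. The bond order of C6-C8 at the transition state, 0.25, is larger than that of N9-C3, 0.16. Among the bonds already drawn in the partners, the saddle point has N2-N9 with a bond order of 1.51 at the transition state, C6-N2 with a bond order of 2.14 and C8-C3 with a bond order of 2.59. Between the partners, partner A has given up 0.07 e of charge at the transition state, and partner B has taken up 0.07 e of charge at the transition state.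

How far the new bonds have come is stated by their progress. C6-C8 has covered 18% of the way to its product bond order at the transition state, and N9-C3 has covered 13% of the way to its product bond order. The two forming bonds have made 15% of their change in bond order on average. The saddle point carries a synchronicity of 0.83 at the transition state. The blind forecast that the transition state would be early holds: this is an early transition state.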